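Start at the reactant end, with every bond still as drawn in the two reactants. The reaction on the page is `C/[N:2]=[N+:9](\C)[N-:3]C1CC1.[CH:7]#[CH:5]>>C[N:2]1[N:9](C)[N:3](C2CC2)[CH:5]=[CH:7]1`. The left partner is a chain of three nitrogens. N2 carries a methyl group and is double-bonded to N9. N9 carries a second methyl group and the formal positive charge. N3 is singly bonded to N9, holds the formal negative charge and bears a cyclopropyl group, a three-membered carbon ring. The other partner is acetylene: C7 and C5 joined by a triple bond, with one hydrogen on each.

As drawn, from left to right, this step is a 1,3-dipolar cycloaddition of an azimine to an alkyne.

Read the two sides of the arrow against each other and the bookkeeping is plain. Two bonds form, N2-C7 and N3-C5, and they tie the two ends of the nitrogen chain to the two alkyne carbons. N2-N9 drops to a single bond. C7-C5 is a triple bond in the drawing on the left and a double bond in the drawing on the right. The ring in the product holds five atoms, N2, N9, N3, C5 and C7, and the formal charges of the left partner are gone from the drawing. Both methyl groups and the cyclopropyl group stay where they were, on N2, N9 and N3.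

That drawing says what changes and leaves open where the transition state lies and how high it stands. Two conventions come with the numbers. Barriers are counted from the complex of the two partners; unless something else is named they are given in electronic energy, in the gas phase, at B3LYP-D3(BJ)/def2-SVP. Charges are IAO charges and bond orders are Wiberg bond orders in the IAO basis.

Now take the two pairs of atoms that have to join, N2 with C7 and N3 with C5. At 25% of the stretch of the path in which the bonds change the electronic energy at B3LYP-D3(BJ)/def2-SVP in the gas phase is 13.7 kcal/mol above the complex of the two partners, with N2-C7 at 2.26 Å (bond order 0.19), N3-C5 at 2.39 Å (0.16).

Where does the transition state lie? The transition state comes at 41% of the stretch of the path in which the bonds change.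

How far have the two forming bonds come at that point? The two forming bonds have made 32% of their change in bond order at the transition state, on average: by that measure (under 40% early, over 60% late) it is early; where it lies on the way, in per cent of the stretch, is another measure.

How high does the energy stand at that transition state? The calculation gives a barrier in electronic energy above the complex of the two partners at B3LYP-D3(BJ)/def2-SVP in the gas phase that comes to 16.7 kcal/mol. Alongside it stands a barrier in electronic energy above the complex of the two partners at ωB97M-V/def2-TZVP//B3LYP-D3(BJ)/def2-SVP in the gas phase that comes to 19.8 kcal/mol. The path runs in one stage.

Beyond the transition state, keep an eye on the same four atoms, N2, C7, N3 and C5. At 73% of the stretch of the path in which the bonds change the electronic energy at B3LYP-D3(BJ)/def2-SVP in the gas phase is 3.2 kcal/mol below the complex of the two partners, with N2-C7 at 1.71 Å (bond order 0.84), N3-C5 at 1.88 Å (0.73). At 73% of that stretch the path is not yet at its end: the energy there lies 41.9 kcal/mol above the minimum at the product end of the path. The step comes out with a -45.1 kcal/mol reaction energy in electronic energy between the minima at the two ends of the path at B3LYP-D3(BJ)/def2-SVP in the gas phase.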